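Given `Fc1cc(F)cc([C:7]2=[CH:1][CH2:8][N:6]=[N:3][CH2:2]2)c1>>Fc1cc(F)cc([C:7]([CH:1]=[CH2:8])=[CH2:2])c1.[N:6]#[N:3]`, which bonds have to change, and how high is the barrier for this step?

Begin with the two bonds that have to break: C8-N6 and C2-N3. They are the two single bonds that tie the nitrogen pair to the carbon framework, and no other bond on the left side has to be cut.

Now read the reactant as drawn. The six-membered ring runs from C7 to C1, on to C8, N6 and N3, then through C2 and back to C7. C7 carries the aryl group, a benzene ring with a fluorine at both meta positions, and C7 is double-bonded to C1. C1 bears one hydrogen, while C8 and C2 are methylene carbons, each bonded to one nitrogen. N3 and N6 share a double bond.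

Follow the electrons around the ring from there. With C8-N6 and C2-N3 broken, N3 and N6 are bonded only to each other, so N3-N6 rises to a triple bond and the pair leaves as dinitrogen. C8 now has C1 as its one heavy neighbour, and C8-C1 rises to a double bond. C2 has C7 as its one heavy neighbour, and C7-C2 rises to a double bond. C1-C7 drops to a single bond.

What remains is an open chain of four carbons, C2, C7, C1 and C8, with the aryl group still on C7. Every carbon-carbon link in that product already stands in the reactant, and the aryl group takes part in none of these changes. What remains to ask is how high the saddle point between these two ends lies.

Each number in a solvent rests on single points at the gas-phase geometries, in electronic energy at B3LYP-D3(BJ)/def2-SVP, and is set against the gas phase; the barrier is counted from the minimum at the reactant end of the path; up to 0.5 kcal/mol counts as about the same. For this loss of the nitrogen pair the calculation gives a barrier of 9.8 kcal/mol in the gas phase. In acetonitrile the conductor-like model raises the barrier by 2.1 kcal/mol and SMD raises it by 2.9 kcal/mol. In toluene the conductor-like model raises the barrier by 1.1 kcal/mol and SMD raises it by 1.7 kcal/mol. Of the two solvents in the conductor-like model, acetonitrile gives the higher barrier, by 1.0 kcal/mol. The charges are IAO charges. The labelled atoms are the carbons C7, C1, C8 and C2 and the nitrogens N6 and N3, with the aryl group on C7, and at them C8-N6 and C2-N3 break, C8-C1 and C7-C2 rise to double bonds, N3-N6 rises to a triple bond and C1-C7 drops to a single bond. At the transition state the labelled atoms bear about as much charge, signs aside, as at the reactant end of the path. Of every 100 steps computed alike whose labelled atoms bear about as much charge, signs aside, at the transition state, acetonitrile in the conductor-like model lowers the barrier in 48, leaves it about the same in 35 and raises it in 17: this step is one of the 17 with the higher barrier; in SMD acetonitrile raises this step's barrier.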